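How high a wall stands between this aryl radical and the ring it can close on its own allyl group? I write the step down: `COc1ccc(-c2nc(OC[CH:9]=[CH2:7])[c:8]cn2)cc1C#N>>c1(c(ccc(-c2nc3OC[CH:9][CH2:7][c:8]3cn2)c1)OC)C#N`. In kind, the step is a six-membered ring closure by an aryl radical onto an allyl group.

I read the left side. The radical centre is C8, a carbon of the pyrimidine ring. Its ring neighbour carries the oxygen of the allyl group. From that oxygen, a methylene group joins C9, and C9 is double-bonded to the terminal carbon C7. The methoxy and cyano groups stand on the other aryl ring, which is attached to the pyrimidine carbon between the two nitrogens.

Now the right side. C7 is bonded to C8. The new ring has six members. I commit to the bookkeeping: C7-C8 forms. Nothing breaks. C7-C9 turns into a single bond. C9 is the radical centre on the right.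

Two questions remain about geometry. How close are C7 and C8 at the transition state? How long is C7-C9 there? I begin with the left side, which has C7-C9 at 1.32 Å in the path's first minimum. Next, the computation returns C7-C8 of length 2.31 Å in the transition state, with C7-C9 at 1.35 Å at the saddle point. Then come C7-C8 at 1.51 Å in the path's last minimum and C7-C9 at 1.48 Å at the path's end.

Now the energy, with one convention: the zero is the starting minimum, with gas-phase electronic energy. A neural network potential named OrbMol v2 yielded both geometries and energies. For this closure I get a barrier of 5.9 kcal/mol. Where does the step come out? The calculation puts it at a reaction energy of -39.9 kcal/mol, from the first minimum to the last. The barrier belongs to a single starting conformer. The potential approximates ωB97M-V in def2-TZVPD.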